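`C/[CH:1]=[CH:8]/[CH:2]=[CH:9]\[C:7](C1CCC1)=[C:6]=O`

What has to be made and broken among the bonds C6-C1, C6-C7, C7-C9, C9-C2, C2-C8 and C8-C1 in `C/[CH:1]=[CH:8]/[CH:2]=[CH:9]\[C:7](C1CCC1)=[C:6]=O>>C[C@H:1]1[CH:8]=[CH:2][CH:9]=[C:7](C2CCC2)[C:6]1=O`? As drawn, from left to right, this step is a six-electron ring closure of a dienylketene to a cyclohexa-2,4-dienone.

One bond forms, C6-C1, and no bond breaks. The other five listed bonds change their order. The six carbons of the reactant `C/[CH:1]=[CH:8]/[CH:2]=[CH:9]\[C:7](=[C:6]=O)C1CCC1` run as a chain in the sequence C1, C8, C2, C9, C7, C6. Along this chain C1-C8 is double, C8-C2 single, C2-C9 double, C9-C7 single and C7-C6 double. C6 also carries a double bond to oxygen, so C6 is the ketene carbon, with C7 and the oxygen as its two neighbours.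

C1 bears a methyl group and one hydrogen. C8, C2 and C9 bear one hydrogen each. C7 bears a cyclobutyl group and no hydrogen. The double bond C1-C8 is drawn trans, with the methyl group and C2 on opposite sides, and the double bond C2-C9 is drawn cis, with C8 and C7 on the same side. C1 and C6 are the two ends of the chain, so the new bond joins end to end.

Along the chain, C8-C1 drops to a single bond, C2-C8 rises to a double bond, C9-C2 drops to a single bond, C7-C9 rises to a double bond and C6-C7 drops to a single bond. The carbon-oxygen double bond stays as drawn, no hydrogen moves, and the four-membered ring of the cyclobutyl group has no bond among those that change.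

The product `C[C@H:1]1[CH:8]=[CH:2][CH:9]=[C:7](C2CCC2)[C:6]1=O` holds a new six-membered ring, closed by C6-C1. In it C6 is a ketone carbon bonded to C1 and C7, C7 bears the cyclobutyl group on the ring, and C1 is a stereocentre bearing the methyl group, one hydrogen, C8 and C6.

B3LYP-D3(BJ)/def2-SVP for energies, geometries and harmonic frequencies alike, an ideal gas at 298.15 K and 1 atm; in this class one molecule passes through the saddle point, and barriers count from the reactant at its lowest located minimum. A Gibbs free energy of activation adds to the electronic barrier the changes in zero-point energy, thermal enthalpy and, times minus the temperature, entropy. This reaction's barrier: 8.7 kcal/mol in electronic energy, 10.4 kcal/mol in free energy; the correction is +1.7 kcal/mol. The entropy term alone comes to +2.7 kcal/mol: a single molecule keeps its translation and nearly all its rotation on the way to the saddle point. Four in five of 66 counted reactions of the class show a correction from +0.7 kcal/mol to +2.1 kcal/mol, median +1.3 kcal/mol; here it lies inside that range. A margin of 0.8 kcal/mol around the electronic barrier plus 1.3 kcal/mol took in at least four in five of these reactions: keep it for a further reaction. Here: 8.7 kcal/mol plus 1.3 kcal/mol makes 10.0 kcal/mol, against 10.4 kcal/mol computed: 0.4 kcal/mol apart, inside the margin.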